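Take the step as drawn: `CCC[C:7]([CH:1]=[CH2:4])=[CH2:3].O=C[CH:9]=[CH2:5]>>CCC[C:7]1=[CH:1][CH2:4][C@@H:9](C=O)[CH2:5][CH2:3]1`. In `[CH2:4]=[CH:1][C:7](=[CH2:3])CCC` a propyl chain sits on C7. C7 carries the methylene end C3 and is joined to C1, and C1 has a double bond to the methylene end C4. In `[CH2:5]=[CH:9]C=O` a formyl group sits on C9, and C9 has a double bond to the methylene end C5.

Which bonds must change? Two bonds form, C4-C9 and C3-C5. C7-C3, C4-C1 and C9-C5 each drop to a single bond, and C1-C7 rises to a double bond. The product has a six-membered ring of C7, C1, C4, C9, C5 and C3, with the propyl chain on C7 and the formyl group on C9.

The step drawn here, read from left to right, is a Diels-Alder reaction.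

Where does the path cross its saddle point? The saddle point and the minima on both sides were optimised at B3LYP-D3(BJ)/def2-SVP, and every other level here is a single point on those geometries. At the saddle point the reacting atoms form a ring of six atoms, and the structure is endo.

How high is the barrier at each level? Unless the sentence names something else, read every energy as electronic energy at B3LYP-D3(BJ)/def2-SVP in the gas phase and every barrier as measured from the separated molecules. In the calculation the step has a barrier that comes to 7.9 kcal/mol in electronic energy above the separated molecules at B3LYP-D3(BJ)/def2-SVP in the gas phase. Turning to the next level, the step shows a barrier that comes to 10.9 kcal/mol in electronic energy above the separated molecules at M06-2X/6-31G(d)//B3LYP-D3(BJ)/def2-SVP in the gas phase. The remaining level gives the step a barrier that comes to 15.3 kcal/mol in electronic energy above the separated molecules at ωB97M-V/def2-TZVP//B3LYP-D3(BJ)/def2-SVP in the gas phase.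

How do the two sides of the step lie against each other? The computed answer starts with a reaction energy that comes to -45.4 kcal/mol in electronic energy between the separate, relaxed molecules of the two sides at B3LYP-D3(BJ)/def2-SVP in the gas phase. Next in line stands a reaction energy that comes to -50.6 kcal/mol in electronic energy between the separate, relaxed molecules of the two sides at M06-2X/6-31G(d)//B3LYP-D3(BJ)/def2-SVP in the gas phase. The third level brings a reaction energy that comes to -46.0 kcal/mol in electronic energy between the separate, relaxed molecules of the two sides at ωB97M-V/def2-TZVP//B3LYP-D3(BJ)/def2-SVP in the gas phase.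

How far does each barrier stand from the one at the level of the geometry? From B3LYP-D3(BJ)/def2-SVP to M06-2X/6-31G(d)//B3LYP-D3(BJ)/def2-SVP the barrier, counted from the separated molecules, rises by 3.0 kcal/mol; both barriers are in electronic energy in the gas phase. Taking the remaining level, from B3LYP-D3(BJ)/def2-SVP to ωB97M-V/def2-TZVP//B3LYP-D3(BJ)/def2-SVP the barrier, counted from the separated molecules, rises by 7.4 kcal/mol; both barriers are in electronic energy in the gas phase.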